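`Br/[CH:5]=[CH:4]/[CH:3]=[CH2:1].C[N:6]=[O:8]`

Notes to self on the bonds: C5-N6 forms and C1-O8 forms, nothing breaks outright. Alongside these, C5-C4 drops to a single bond, C3-C1 drops to a single bond, N6-O8 drops to a single bond, and C4-C3 rises to a double bond.

The whole step is `Br/[CH:5]=[CH:4]/[CH:3]=[CH2:1].C[N:6]=[O:8]>>C[N:6]1[C@H:5](Br)[CH:4]=[CH:3][CH2:1][O:8]1`. The diene `[CH2:1]=[CH:3]/[CH:4]=[CH:5]/Br` carries bromine on C5, and its other terminus, C1, is a plain methylene end. The second reactant is `C[N:6]=[O:8]`, a methyl group on N6 and O8 double-bonded to it. Nitrogen goes to the carbon that bears bromine, oxygen to the methylene end. The product `C[N:6]1[O:8][CH2:1][CH:3]=[CH:4][C@H:5]1Br` is a six-membered ring as drawn, with N6 and O8 side by side in it and C5 as a stereocentre holding bromine.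

At the saddle point the reacting atoms C1, C3, C4, C5, N6 and O8 form a ring of six atoms, and the approach is endo.

Questions to keep open while reading on. How high is the barrier at the geometry's own level? What do the other three levels give as single points on the structures optimised there? By how much does each differ from the geometry's own level, and in which direction?

Convention for everything below: the level is B3LYP-D3(BJ)/def2-SVP in the gas phase and the energies are given in electronic energy, unless something else is named; a barrier is counted from the separated molecules.

For the geometry's own level the climb comes out as a barrier of 4.6 kcal/mol in electronic energy above the separated molecules at B3LYP-D3(BJ)/def2-SVP in the gas phase.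

Now the single points, one level at a time. Next in line is a barrier of 9.9 kcal/mol in electronic energy above the separated molecules at M06-2X/6-31G(d)//B3LYP-D3(BJ)/def2-SVP in the gas phase. Then comes a barrier of 7.3 kcal/mol in electronic energy above the separated molecules at PBE0-D3(BJ)/def2-TZVP//B3LYP-D3(BJ)/def2-SVP in the gas phase. The fourth entry is a barrier of 9.9 kcal/mol in electronic energy above the separated molecules at ωB97X-D/def2-SVP//B3LYP-D3(BJ)/def2-SVP in the gas phase.

Reaction energies, same order of levels. The optimisation level yields a -43.6 kcal/mol reaction energy in electronic energy between the separate, relaxed molecules of the two sides at B3LYP-D3(BJ)/def2-SVP in the gas phase. The second level has a -47.5 kcal/mol reaction energy in electronic energy between the separate, relaxed molecules of the two sides at M06-2X/6-31G(d)//B3LYP-D3(BJ)/def2-SVP in the gas phase. The third one has a -43.9 kcal/mol reaction energy in electronic energy between the separate, relaxed molecules of the two sides at PBE0-D3(BJ)/def2-TZVP//B3LYP-D3(BJ)/def2-SVP in the gas phase. For the fourth I note a -45.8 kcal/mol reaction energy in electronic energy between the separate, relaxed molecules of the two sides at ωB97X-D/def2-SVP//B3LYP-D3(BJ)/def2-SVP in the gas phase.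

Finally the shifts of the barrier, again in that order; worth having them written out for whenever I quote a barrier for this step and need to say where it comes from. Set against B3LYP-D3(BJ)/def2-SVP, M06-2X/6-31G(d)//B3LYP-D3(BJ)/def2-SVP raises the barrier, counted from the separated molecules, by 5.3 kcal/mol, both in electronic energy in the gas phase. Set against B3LYP-D3(BJ)/def2-SVP, PBE0-D3(BJ)/def2-TZVP//B3LYP-D3(BJ)/def2-SVP raises the barrier, counted from the separated molecules, by 2.7 kcal/mol, both in electronic energy in the gas phase. Set against B3LYP-D3(BJ)/def2-SVP, ωB97X-D/def2-SVP//B3LYP-D3(BJ)/def2-SVP raises the barrier, counted from the separated molecules, by 5.3 kcal/mol, both in electronic energy in the gas phase.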